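`CC(=O)[N-:5]/[N+:3](C)=[N:6]/C1CC1.C[CH:1]=[CH2:7]`

Notes on N6-C1 and N5-C7, the two bonds to make in this step: `CC(=O)[N-:5]/[N+:3](C)=[N:6]/C1CC1.C[CH:1]=[CH2:7]>>CC(=O)[N:5]1[N:3](C)[N:6](C2CC2)[C@@H:1](C)[CH2:7]1`. The step drawn here, read from left to right, is a 1,3-dipolar cycloaddition of an azimine to an alkene. The azimine is `CC(=O)[N-:5]/[N+:3](C)=[N:6]/C1CC1`, a chain of three nitrogens. N5 at one end carries the formal negative charge and an acetyl group. N3 in the middle carries the formal positive charge and a methyl group, and it is double-bonded to N6. N6 at the other end carries a cyclopropyl group. The alkene is propene, `[CH2:7]=[CH:1]C`. C1 is its substituted carbon, with a methyl group and one hydrogen, and C7 is its methylene end. The pairing as drawn is N6 to C1 and N5 to C7, so each end of the nitrogen chain meets one alkene carbon. N6-N3 drops to a single bond, and C1-C7 drops to a single bond. The product, `CC(=O)[N:5]1[CH2:7][C@H:1](C)[N:6](C2CC2)[N:3]1C`, has a new five-membered ring of three nitrogens and two carbons, and neither formal charge remains. C1 is now a stereocentre, bearing its methyl group and hydrogen along with N6 and C7. B3LYP-D3(BJ)/def2-SVP for energies, geometries and harmonic frequencies alike, ideal gases at 298.15 K and 1 atm each; in this class two molecules meet at the saddle point, and barriers count from the separated molecules. A free energy of activation holds more than the electronic barrier: the changes in zero-point energy and thermal enthalpy, and the entropy change times minus the temperature. This step's barrier: 7.5 kcal/mol in electronic energy, 23.6 kcal/mol in free energy; the correction is +16.1 kcal/mol. +15.2 kcal/mol is the entropy term by itself: where two molecules moved and turned freely, one unit does so at the saddle point, and the rest has become vibration. 198 of this class's steps give a median correction of +15.4 kcal/mol; their middle four fifths span +14.1 kcal/mol to +16.4 kcal/mol; the step told here lies inside that range. The rule to carry over: electronic barrier plus 15.4 kcal/mol gives the barrier in free energy, within 1.3 kcal/mol for at least four in five counted steps. Checked on this step itself: 22.9 kcal/mol from the rule, 23.6 kcal/mol from the calculation, a distance of 0.7 kcal/mol, inside the margin. B3LYP-D3(BJ)/def2-SVP puts this step's electronic barrier too low: on the same geometries ωB97M-V/def2-TZVP gives 14.6 kcal/mol.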